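Before any number, look at what sits on the reacting atoms. Here is the 3-fluorophenyl member as drawn: `CC[c:3]1o[cH:9][cH:6][cH:8]1.Fc1cccc([CH:1]=[O:7])c1>>CC[C@:3]12O[C@H:9]([CH:6]=[CH:8]1)[C@H:1](c1cccc(F)c1)[O:7]2`. You see two partners, `CC[c:3]1[cH:8][cH:6][cH:9]o1` and `[O:7]=[CH:1]c1cccc(F)c1`. On the ring, C3 carries the ethyl group and C9 carries a hydrogen, and both are bonded to the ring oxygen. On the other partner, C1 is the carbonyl carbon, double-bonded to O7 and carrying a hydrogen and the 3-fluorophenyl group. Which bonds change? Two new bonds form, C9-C1 and C3-O7, and C1-O7 drops to a single bond. Inside the ring, C6-C8 rises to a double bond, and C3-C8 and C6-C9 drop to single bonds.

Now make the one change. The second member, with `[O:7]=[CH:1]C(F)F` as its aldehyde, has a difluoromethyl group in place of the 3-fluorophenyl group. The change sits directly on C1, an atom that gains a bond.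

What would you expect from the structures alone? The forecaster reasoned that the carbonyl would be the electrophile and that the height of its empty orbital would govern the barrier. It reasoned that the difluoromethyl group would pull electron density out of the carbonyl and make C1 a stronger electrophile. The 3-fluorophenyl group was thought to stabilise the aldehyde through conjugation, which would be partly given up at the transition state. Its fluorine should pull more weakly than two fluorines right beside C1. The forecaster concluded that the difluoromethyl member would have the lower barrier, and it guessed a definite size for the gap.

Energies are given in electronic energy at ωB97M-V/def2-TZVP//B3LYP-D3(BJ)/def2-SVP in the gas phase and a barrier is counted from the separated molecules, unless something else is named. The blind forecast that the difluoromethyl member would have the lower barrier holds: the barrier in electronic energy above the separated molecules at ωB97M-V/def2-TZVP//B3LYP-D3(BJ)/def2-SVP in the gas phase for the difluoromethyl member, 13.8 kcal/mol, is lower than that for the 3-fluorophenyl member, 21.2 kcal/mol. As for the size, the blind forecast of 4.0 kcal/mol for the gap by which the difluoromethyl member would lie below the other, both barriers taken in electronic energy above the separated molecules at ωB97M-V/def2-TZVP//B3LYP-D3(BJ)/def2-SVP in the gas phase, came out 3.4 kcal/mol too small. With the group on C1 changed, the barrier in electronic energy above the separated molecules at ωB97M-V/def2-TZVP//B3LYP-D3(BJ)/def2-SVP in the gas phase of the 3-fluorophenyl member lies 7.4 kcal/mol above that of the difluoromethyl member.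

What do the two transition states look like? By bond order is meant the Wiberg bond order in the IAO basis, by charge the IAO charge, at B3LYP-D3(BJ)/def2-SVP. Which bond do you look at first? Start with C9-C1, the new bond at the carbon that carries the changed group. C9-C1 at the transition state of the difluoromethyl member, 1.84 Å, is shorter than that bond at the transition state of the 3-fluorophenyl member, 1.88 Å. Then comes C3-O7, the new bond at the carbonyl oxygen. C3-O7 at the transition state of the 3-fluorophenyl member, 1.97 Å, is shorter than that bond at the transition state of the difluoromethyl member, 2.06 Å. How do the two bonds stand against each other in the difluoromethyl member? There, C9-C1 is further along than C3-O7 at the transition state of the difluoromethyl member. And the position along the path? The transition state is central in both members.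

What about the charges on the four reacting atoms? The two members are about the same in the charge on C9, the charge on C3, the charge on C1 and the charge on O7, all at the transition state. Where does each step end? The reaction energy in electronic energy between the separate, relaxed molecules of the two sides at ωB97M-V/def2-TZVP//B3LYP-D3(BJ)/def2-SVP in the gas phase for the 3-fluorophenyl member, 0.9 kcal/mol, is higher than that for the difluoromethyl member, -7.1 kcal/mol.

Does the C3-O7 distance at the transition state go along with the barrier here?

In this pair the lower barrier in electronic energy above the separated molecules at ωB97M-V/def2-TZVP//B3LYP-D3(BJ)/def2-SVP in the gas phase goes with the longer C3-O7 distance at the transition state.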